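Notes for later. The ring to watch has five atoms, and the bonds that change all sit in it or on it: `C1C[N+:6]([O-:9])=[CH:1]C1.CO/[CH:3]=[CH:2]/C>>CO[C@H:3]1[O:9][N:6]2CCC[C@H:1]2[C@@H:2]1C`. Walking round from C1: a double bond to N6, then N6 to O9, then a gap to C3, a double bond from C3 to C2, and a second gap back to C1.

On the left stands `[O-:9][N+:6]1=[CH:1]CCC1`. N6 is drawn with a plus and O9 with a minus, C1 carries one hydrogen, and three methylene groups link C1 back to N6 in a ring of five atoms. On the right stands `C/[CH:2]=[CH:3]/OC`. C3 holds the methoxy group, C2 holds the methyl group, and the two groups are drawn trans across the double bond.

Both gaps get filled: C1-C2 forms and O9-C3 forms, so a new ring closes. C1-N6 drops to a single bond, and C2-C3 drops to a single bond as well. The drawn product is `CO[C@H:3]1[O:9][N:6]2CCC[C@H:1]2[C@@H:2]1C`: two rings share the bond between N6 and C1, the methoxy group stays on C3, the methyl group stays on C2, and C1, C2 and C3 are all stereocentres as drawn.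

As drawn, from left to right, this step is a 1,3-dipolar cycloaddition of a nitrone to an alkene.

The transition state in the calculation is the exo one, with methyl as the reference group.

Housekeeping for the numbers: the level is B3LYP-D3(BJ)/def2-SVP in the gas phase, the energies are given in electronic energy and a barrier is counted from the complex of the two partners, unless something else is named. For the bonds, by bond order is meant the Wiberg bond order in the IAO basis, by charge the IAO charge.

Take C1 and C2 as one pair of atoms, O9 and C3 as the other. 24% into the stretch of the path in which the bonds change, the electronic energy at B3LYP-D3(BJ)/def2-SVP in the gas phase stands at 11.9 kcal/mol above the complex of the two partners; C1-C2 is 2.40 Å long (bond order 0.16), O9-C3 is 2.36 Å long (0.13).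

Where does the transition state lie? The transition state is reached at 46% of the stretch of the path in which the bonds change.

How high is it? The calculation finds a barrier of 16.2 kcal/mol above the complex of the two partners, in electronic energy at B3LYP-D3(BJ)/def2-SVP in the gas phase. Beside it stands a barrier of 19.0 kcal/mol above the complex of the two partners, in electronic energy at ωB97M-V/def2-TZVP//B3LYP-D3(BJ)/def2-SVP in the gas phase.

How far have the two forming bonds come at that saddle point? At the transition state the two forming bonds stand, on average, at 38% of their change in bond order; under 40% counts as early and over 60% as late, so it is early; the per cent of the stretch measures something else, the place on the way.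

The path runs in one stage.

Next look, same pairs of atoms: C1 with C2, O9 with C3. 50% into the stretch of the path in which the bonds change, the electronic energy at B3LYP-D3(BJ)/def2-SVP in the gas phase stands at 16.0 kcal/mol above the complex of the two partners; C1-C2 is 2.09 Å long (bond order 0.48), O9-C3 is 2.11 Å long (0.36).

The path goes on beyond the point at 50% of that stretch: the energy there is still 38.8 kcal/mol above the minimum at the product end of the path. The step has a -22.8 kcal/mol reaction energy between the minima at the two ends of the path, in electronic energy at B3LYP-D3(BJ)/def2-SVP in the gas phase.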